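`O=[C:4]=[CH:2]F.C1COC(C[CH:1]=[O:6])O1`

What does exchanging fluorine for bromine on C2 of a ketene do to the barrier of its ring-forming step with an aldehyde, and to the transition state of that step?

Both reactions use the same aldehyde, `[O:6]=[CH:1]CC1OCCO1`, whose side chain carries a five-membered ring with two oxygens in it. Both also join the same four atoms: the aldehyde carbon C1 and its oxygen O6 meet the ketene carbons C2 and C4. Two bonds form, C2-C1 and C4-O6. C2-C4 drops to a single bond, and C1-O6 drops to a single bond. C2 keeps its hydrogen, C4 keeps its outer oxygen as a carbonyl group, and C1 keeps its side chain. Each product holds a four-membered ring with one oxygen in it. The fluoro member runs as `O=[C:4]=[CH:2]F.C1COC(C[CH:1]=[O:6])O1>>O=[C:4]1[C@H:2](F)[C@@H:1](CC2OCCO2)[O:6]1`, and the bromo member runs as `O=[C:4]=[CH:2]Br.C1COC(C[CH:1]=[O:6])O1>>O=[C:4]1[C@@H:2](Br)[C@H:1](CC2OCCO2)[O:6]1`.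

One group differs, the halogen on C2. It stands directly on an atom that gains a bond, and C4, which gains the other new bond, is the neighbour of its carbon. This leaves several questions open. How high is the barrier in each member? Does the exchange touch only C2-C1, the bond at the carbon that bears the group, or does it reach C4-O6 as well? What charges sit on the two ketene carbons at the transition state? Where does each step end?

What follows is electronic energy at ωB97M-V/def2-TZVP on geometries from B3LYP-D3(BJ)/def2-SVP in the gas phase wherever nothing else is named, with each barrier counted from the separated molecules. In the calculation, from the fluoro member to the bromo member the barrier in electronic energy above the separated molecules at ωB97M-V/def2-TZVP//B3LYP-D3(BJ)/def2-SVP in the gas phase goes up by 5.8 kcal/mol, from 10.0 kcal/mol to 15.8 kcal/mol.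

Now the two transition states, bond by bond. Charges are IAO charges and bond orders are Wiberg bond orders in the IAO basis, at B3LYP-D3(BJ)/def2-SVP. The group stands on C2. The bond to ask about next is C2-C1, and here the calculation finds that the two members are about the same in the share of its change in bond order that C2-C1 has made, the charge on C1 and the charge on O6, all at the transition state. The other new bond is C4-O6, and its carbon is the neighbour of the one that bears the group. How far has this bond come in each member? The share of its change in bond order that C4-O6 has made at the transition state of the bromo member, 52%, is larger than that at the transition state of the fluoro member, 45%.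

Then the charges on the two ketene carbons. What sits on the carbon that bears the group? The charge on C2 at the transition state of the bromo member, -0.41 e, is more negative than that at the transition state of the fluoro member, -0.06 e. And on its neighbour? At that atom, the charge on C4 at the transition state of the fluoro member, 0.41 e, is more negative than that at the transition state of the bromo member, 0.44 e.

Once the ring has closed, the two ends of the step can be set side by side: the reaction energy in electronic energy between the separate, relaxed molecules of the two sides at ωB97M-V/def2-TZVP//B3LYP-D3(BJ)/def2-SVP in the gas phase for the fluoro member, -47.7 kcal/mol, is lower than that for the bromo member, -39.9 kcal/mol.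

One further pair of barriers closes the answer, and the barrier in electronic energy above the separated molecules at B3LYP-D3(BJ)/def2-SVP in the gas phase for the bromo member, 9.5 kcal/mol, is higher than that for the fluoro member, 4.4 kcal/mol.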